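`C[C:4]1=[CH:7][C:9](=O)[C@@H:8]1C1OCCO1`

The bonds to be made and broken lie among C4, C7, C8 and C9 in `C[C:4]1=[CH:7][C:9](=O)[C@@H:8]1C1OCCO1>>C/[C:4]([CH:7]=[C:9]=O)=[CH:8]/C1OCCO1`. As drawn, from left to right, this step is an electrocyclic ring opening of a cyclobutenone to a vinylketene. C9-C8 breaks. C7-C4 drops to a single bond, while C4-C8 and C9-C7 each rise to a double bond. The reactant is built on a four-membered carbon ring that carries a ketone and a ring double bond. Within that ring, C9 is the carbonyl carbon and C7 bears a hydrogen. C4 bears a methyl group. C8 bears a hydrogen and a dioxolane ring, attached through the ring carbon that stands between the two oxygens, and C8 is the one stereocentre drawn in the reactant. The product is an open chain. At one end, C9 is the ketene carbon, with a double bond on either side of it, one to C7 and one to oxygen. At the other end, C8 is an alkene carbon, drawn with the methyl group and the dioxolane ring trans across C4-C8. Every structure stays as optimised in the gas phase; a solvent model changes the energy alone; one level serves throughout, B3LYP-D3(BJ)/def2-SVP, and the energies are electronic; as its zero a barrier has the reactant at its lowest located minimum. This step has a barrier of 29.6 kcal/mol in the gas phase and one of 30.2 kcal/mol in a conductor-like polarizable continuum model of toluene; the shift with the change of medium is +0.6 kcal/mol. With 919 steps of this class counted, the barrier shifts by a median of +0.8 kcal/mol, in eight of ten steps by +0.3 kcal/mol to +1.1 kcal/mol; this step is one of the counted; it lies within that span. If a further step of this class is in question, the class's rule gives that step's barrier in the conductor-like model of toluene as the one in the gas phase plus 0.8 kcal/mol, in most cases within 0.5 kcal/mol, the farthest that the span runs from its median; the margin speaks of the shift alone and leaves open whether the continuum model is right; with 0.5 kcal/mol of margin on 0.8 kcal/mol, eight cases of ten share the sign of the shift, while its size runs from +0.3 kcal/mol to +1.1 kcal/mol. Worked through for this step, 29.6 kcal/mol plus 0.8 kcal/mol equals 30.4 kcal/mol, beside 30.2 kcal/mol computed in the conductor-like model of toluene; the gap, 0.2 kcal/mol, lies inside the margin; had nothing been added, 0.6 kcal/mol would lie between the two.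

How often such an estimate holds was counted on some computed cases of the class; for further cases it may hold less often.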